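Student: How high is the barrier when `[H]/N=[C:5](\C)[CH:1](C)[CH2:9][NH2:7]` splits into `C=CC` and `[H]/N=C(\C)N`, and what does the transition state look like?

Tutor: Let us start where a forecaster started who saw only the structures. The forecaster pictured a tight cyclic rearrangement in which the amine nitrogen would move from the methylene carbon to the imine carbon. It reasoned that the orbital overlap in such an arrangement should be poor, so the barrier should be high. The forecaster thought the lone pair on the amine nitrogen and an electrophilic imine carbon would ease the cost somewhat. It also reasoned that cutting two bonds at once with no charge separation available should still be costly. For the geometry, the forecaster expected a compact ring with the new bond only partly made. The breaking bond from nitrogen to the methylene carbon was expected to be stretched to a like degree and to be the longer of the two. The forecaster assumed that the bond changes would proceed jointly, so the transition state should sit midway along the path.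

Now read the drawn structures. C5 is the imine carbon, C1 the carbon bearing a methyl group, C9 the methylene carbon and N7 the amine nitrogen. C5-N7 forms, C5-C1 breaks and N7-C9 breaks. At the saddle point the reacting atoms form a ring of four atoms.

Take the geometry bond by bond. In the optimised saddle point the new bond appears as C5-N7 measuring 1.51 Å at the transition state, and it ends as C5-N7 measuring 1.38 Å at the product end of the path. The blind forecast of 1.95 Å for C5-N7 at the transition state came out 0.44 Å too long. The nitrogen's old bond starts as N7-C9 measuring 1.46 Å at the reactant end of the path, and the saddle point has N7-C9 measuring 1.75 Å at the transition state. On this second length, the forecast of 2.05 Å for N7-C9 came out 0.30 Å too long. The carbon-carbon bond of the ring goes from C5-C1 measuring 1.52 Å at the reactant end of the path to C5-C1 measuring 2.19 Å at the transition state.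

Next the energy, which needs a convention: the level is B3LYP-D3(BJ)/def2-SVP in the gas phase and the energies are given in electronic energy, unless something else is named; a barrier is counted from the minimum at the reactant end of the path. Two other functionals on the same geometry give a barrier of 76.9 kcal/mol in electronic energy above the minimum at the reactant end of the path at M06-2X/def2-TZVP//B3LYP-D3(BJ)/def2-SVP in the gas phase and a barrier of 77.3 kcal/mol in electronic energy above the minimum at the reactant end of the path at ωB97M-V/def2-TZVP//B3LYP-D3(BJ)/def2-SVP in the gas phase. The calculation at the geometry's own level finds a barrier of 71.7 kcal/mol in electronic energy above the minimum at the reactant end of the path at B3LYP-D3(BJ)/def2-SVP in the gas phase. The blind forecast of 58.0 kcal/mol for the barrier in electronic energy above the minimum at the reactant end of the path at B3LYP-D3(BJ)/def2-SVP in the gas phase came out 13.7 kcal/mol too low.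

How far have the bonds come at the top? A note on terms: charges are IAO charges and bond orders are Wiberg bond orders in the IAO basis. C5-N7 has made 75% of its change in bond order at the transition state, and C5-C1 has made 67% of its change in bond order. N7-C9 has made 40% of its change in bond order. On average the three forming and breaking bonds stand at 61% of their change in bond order. As for where the saddle point lies on the path, the blind forecast that the transition state would be central does not hold: this is a late transition state.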